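`COC(=O)[C:8](C)=[N+:9]=[N-:3].COC(OC)[C:1]#[CH:7]`

Notes for later, on what "the barrier" of one saddle point means.

The ring in which the bonds change has five atoms, C8, N9, N3, C7 and C1, and the reaction that builds it is `COC(=O)[C:8](C)=[N+:9]=[N-:3].COC(OC)[C:1]#[CH:7]>>COC(=O)[C@:8]1(C)[N:9]=[N:3][CH:7]=[C:1]1C(OC)OC`. As drawn, from left to right, this step is a 1,3-dipolar cycloaddition of a diazo compound to an alkyne. C8 carries the ester group and a methyl group, C1 carries the carbon with two methoxy groups, and C7 carries a hydrogen. Two bonds form, C8-C1 and N3-C7. C8-N9 drops to a single bond. C1-C7 starts triple and is drawn double in the product.

How high is the saddle point between these two ends? In which kind of energy is that height quoted, and from which zero is it counted? How far apart do the possible answers lie?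

The convention for these notes: unless the sentence names something else, read every energy as electronic energy at ωB97M-V/def2-TZVP on geometries from B3LYP-D3(BJ)/def2-SVP in the gas phase and every barrier as measured from the separated molecules. Start with the plain case: the saddle point has a barrier of 14.7 kcal/mol in electronic energy above the separated molecules at ωB97M-V/def2-TZVP//B3LYP-D3(BJ)/def2-SVP in the gas phase.

Now through the kinds of energy, one at a time. Zero-point energy brings a barrier of 15.8 kcal/mol in electronic energy with zero-point energy above the separated molecules at ωB97M-V/def2-TZVP//B3LYP-D3(BJ)/def2-SVP in the gas phase. Next in line is a barrier of 15.2 kcal/mol in enthalpy above the separated molecules at ωB97M-V/def2-TZVP//B3LYP-D3(BJ)/def2-SVP in the gas phase. Free energy opens with a barrier of 29.8 kcal/mol in free energy (harmonic, 1 atm) above the separated molecules at ωB97M-V/def2-TZVP//B3LYP-D3(BJ)/def2-SVP in the gas phase. Beside it stands a barrier of 30.3 kcal/mol in free energy (low modes after Grimme, 1 atm) above the separated molecules at ωB97M-V/def2-TZVP//B3LYP-D3(BJ)/def2-SVP in the gas phase.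

The last change concerns the standard state. For dissolved species, the standard state of a free energy is unit molarity: each species is referred to that same concentration. On that footing comes a barrier of 27.9 kcal/mol in free energy (harmonic, 1 M) above the separated molecules at ωB97M-V/def2-TZVP//B3LYP-D3(BJ)/def2-SVP in the gas phase. Its partner is a barrier of 28.4 kcal/mol in free energy (low modes after Grimme, 1 M) above the separated molecules at ωB97M-V/def2-TZVP//B3LYP-D3(BJ)/def2-SVP in the gas phase.

Every figure so far starts from the separated molecules. The other zero is the complex that the two partners form. How does the count look from there? The saddle point has a barrier of 22.0 kcal/mol in electronic energy above the complex of the two partners at ωB97M-V/def2-TZVP//B3LYP-D3(BJ)/def2-SVP in the gas phase. Free energy from that zero offers a barrier of 23.9 kcal/mol in free energy (low modes after Grimme, 1 M) above the complex of the two partners at ωB97M-V/def2-TZVP//B3LYP-D3(BJ)/def2-SVP in the gas phase. Counted from the complex of the two partners the barrier in electronic energy at B3LYP-D3(BJ)/def2-SVP in the gas phase is 10.4 kcal/mol higher than counted from the separated molecules. Keep basis-set superposition in mind: with a double-zeta basis, partners that sit close use each other's basis functions, so the complex and the saddle point both come out a few kcal/mol too low relative to the separated molecules.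

Where does the step lead? The step has a reaction energy that comes to -46.3 kcal/mol in electronic energy between the minima at the two ends of the path at ωB97M-V/def2-TZVP//B3LYP-D3(BJ)/def2-SVP in the gas phase. The path also has a reaction energy that comes to -41.5 kcal/mol in electronic energy between the minima at the two ends of the path at B3LYP-D3(BJ)/def2-SVP in the gas phase.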